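I start with what is drawn. The dipole is `[O-:5][N+:8]#[C:2]c1ccc(F)cc1`. Its carbon C2 carries the fluorophenyl ring, N8 sits in the middle with a formal positive charge, and O5 at the end is formally negative. The partner is `[CH2:7]=[C:4](Cl)C=O`. Its carbon C4 carries a chlorine and a formyl group, and C7 is a plain methylene end. The product is `O=C[C@@:4]1(Cl)[CH2:7][O:5][N:8]=[C:2]1c1ccc(F)cc1`, a ring of five atoms. I read off the changes. C2-C4 forms. O5-C7 forms. C4-C7 drops to a single bond, and C2-N8 drops to a double bond. C4 ends up with four different neighbours. At the saddle point, the carbonyl of the formyl group is given as s-cis to the reacting C4-C7 double bond.

How high is the climb? The forecaster reasoned that the formyl group makes the alkene a good partner for the dipole. It reasoned that the aryl group on the dipole carbon would take a little reactivity away. It expected some cost from bonding to a fully substituted carbon. The barrier should then sit where such additions to activated alkenes usually sit. For the reaction energy the forecaster argued that two new sigma bonds are paid for with two pi bonds and that the new ring is stable. A strong release of energy was expected.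

Now I need a convention: the level is ωB97M-V/def2-TZVP//B3LYP-D3(BJ)/def2-SVP in the gas phase and the energies are given in electronic energy, unless something else is named; a barrier is counted from the separated molecules. For the saddle point I get a barrier in electronic energy above the separated molecules at ωB97M-V/def2-TZVP//B3LYP-D3(BJ)/def2-SVP in the gas phase that comes to 10.7 kcal/mol. On this height, the blind forecast of 11.0 kcal/mol for the barrier in electronic energy above the separated molecules at ωB97M-V/def2-TZVP//B3LYP-D3(BJ)/def2-SVP in the gas phase came out 0.3 kcal/mol too high, which counts as a hit. The product side lies at a reaction energy in electronic energy between the separate, relaxed molecules of the two sides at ωB97M-V/def2-TZVP//B3LYP-D3(BJ)/def2-SVP in the gas phase that comes to -44.7 kcal/mol. The blind forecast of -42.0 kcal/mol for the reaction energy in electronic energy between the separate, relaxed molecules of the two sides at ωB97M-V/def2-TZVP//B3LYP-D3(BJ)/def2-SVP in the gas phase came out 2.7 kcal/mol too high.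

That was bare electronic energy. I go through the other kinds one at a time. Zero-point energy comes next: going from electronic energy to electronic energy with zero-point energy at B3LYP-D3(BJ)/def2-SVP in the gas phase moves the barrier, counted from the separated molecules, by 0.7 kcal/mol, which counts as about the same. Then the thermal part: going from electronic energy to enthalpy at B3LYP-D3(BJ)/def2-SVP in the gas phase moves the barrier, counted from the separated molecules, by 0.3 kcal/mol, which counts as about the same. Then free energy, where going from electronic energy to free energy (harmonic, 1 atm) at B3LYP-D3(BJ)/def2-SVP in the gas phase raises the barrier, counted from the separated molecules, by 13.2 kcal/mol. I treat the low modes with care and find a barrier in free energy (low modes after Grimme, 1 atm) above the separated molecules at ωB97M-V/def2-TZVP//B3LYP-D3(BJ)/def2-SVP in the gas phase that comes to 24.8 kcal/mol. The standard state is the agreed concentration or pressure at which each species is taken when a free energy is quoted. I switch it and keep the same handling of low modes, which leaves a barrier in free energy (low modes after Grimme, 1 M) above the separated molecules at ωB97M-V/def2-TZVP//B3LYP-D3(BJ)/def2-SVP in the gas phase that comes to 22.9 kcal/mol.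

One choice remains: where do I start counting? I move the starting point, and the same saddle point shows a barrier in electronic energy above the complex of the two partners at ωB97M-V/def2-TZVP//B3LYP-D3(BJ)/def2-SVP in the gas phase that comes to 16.6 kcal/mol. With the low modes handled as above, I find a barrier in free energy (low modes after Grimme, 1 atm) above the complex of the two partners at ωB97M-V/def2-TZVP//B3LYP-D3(BJ)/def2-SVP in the gas phase that comes to 18.1 kcal/mol. At the level of the geometry, counted from the complex of the two partners the barrier in electronic energy at B3LYP-D3(BJ)/def2-SVP in the gas phase is 8.1 kcal/mol higher than counted from the separated molecules. One caution: in a basis of this size each partner borrows the other's basis functions once the two are close, which lowers the complex and the transition state by a few kcal/mol against the separated molecules (basis-set superposition).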